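`c12[c:10]([cH:2]ccc1)[c:6](-[c:3]1[c:8](c(=O)[nH]c3nn([n:1][c:5]13)-c1ccccc1)[C:4]#N)[cH:9]n2C`

The part that moves is the single bond C3-C6, which links a pyridone ring bearing a cyano group to the five-membered ring of an indole with a methyl group on its nitrogen. The pyridone ring is also fused to a triazole ring carrying a phenyl group. `c12[c:10]([cH:2]ccc1)[c:6](-[c:3]1[c:8](c(=O)[nH]c3nn([n:1][c:5]13)-c1ccccc1)[C:4]#N)[cH:9]n2C` The step is the passage of two joined aromatic rings through one plane. Of the four atoms beside the axis, C8 bears a cyano group, C5 belongs to a fused ring, C10 belongs to a fused ring and C9 bears a hydrogen. Both energies and geometries were produced by the neural network potential OrbMol v2. In the flat form C8 lines up with C9, and C5 with C10. A second flat form, C8 beside C10, was left out.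

The forecaster noted that both ortho positions on C3 were occupied, yet judged neither occupant bulky: C8 carried a slim linear cyano group, and C5 offered only a bare nitrogen, N1, splayed away by the fused five-membered ring. On the indole side, the forecaster took H9 as tilted outward and the peri hydrogen H2 as the real intruder. The specified passage looked like the kinder one to the forecaster, with C4 meeting the open H9 and N1 perhaps accepting a weak contact from H2. Flattening was also thought to gain some donation from the electron-rich indole ring to the electron-poor pyridone ring, offsetting part of the cost. The forecaster therefore anticipated a modest barrier, well below that of a fully congested biaryl. A start twisted but not perpendicular seemed likely to the forecaster, as the contacts were light and conjugation favoured partial flattening.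

The twist of one ring against the other is about 40° in the starting form, 2° at the top of the barrier and about 40° in the final form. For the twist at the start the forecast stood at 47°, about 7° too wide. The potential was trained to match ωB97M-V with def2-TZVPD. The torsion C8-C3-C6-C10 is 178° at the top of the barrier. In the starting form C3-C6 is 1.45 Å, at the top of the barrier 1.46 Å, in the final form 1.45 Å. The angle C8-C3-C6 keeps the value 125° from start to end. Where C8 passes C9, the nearest approach is C4···H9 at 2.19 Å; where C5 passes C10, the nearest approach is N1···H2 at 2.09 Å. Gas-phase electronic energy is meant, measured from the starting form. The passage costs a barrier of 6.0 kcal/mol. The barrier comes from one starting conformer. The end lies at 0.0 kcal/mol against the start, which counts as level. The guess of 7.0 kcal/mol for the barrier was 1.0 kcal/mol too high.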